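What can be read off the drawn structures before any number is asked for? The diene `c1ccc([C:1]2=[CH:2]C[CH:4]=[CH:7]2)cc1` is a five-membered ring. Its conjugated chain runs C2, C1, C7, C4, and a saturated methylene group ties C2 to C4. A phenyl group sits on C1, the neighbour of C2. C4 has C7 beside it, and C7 bears only hydrogen. The partner is formaldehyde, `[CH2:6]=[O:9]`, with a carbon end C6 and an oxygen end O9.

Where is the fork? On path 2 the bonds C2-C6 and C4-O9 form, giving `[CH:7]1=[C:1](c2ccccc2)[C@H:2]2[CH2:6][O:9][C@@H:4]1C2`. On path 1 the bonds C4-C6 and C2-O9 form, giving `[CH:7]1=[C:1](c2ccccc2)[C@@H:2]2C[C@H:4]1[CH2:6][O:9]2`. The two paths differ in which terminus of the diene takes C6 and which takes O9.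

What would one say from the structures alone? The forecaster reasoned that the carbonyl carbon would be the electrophilic end and would bond ahead of the oxygen. It reasoned that positive character would then spread over the three diene carbons not yet bonded to C6. On path 2 that allyl fragment would have C1 as one terminus, and the forecaster thought that the phenyl group there would stabilise it in a benzylic way. On path 1 the phenyl group would sit on the middle carbon of the fragment, where the forecaster expected it to help little. The forecaster expected that path 2 would have the lower barrier by a clear margin.

A barrier means nothing until its convention is fixed: what follows is electronic energy at ωB97M-V/def2-TZVP on geometries from B3LYP-D3(BJ)/def2-SVP in the gas phase wherever nothing else is named, with each barrier counted from the separated molecules. Now the order of the two barriers: the blind forecast that path 2 would have the lower barrier holds: the barrier in electronic energy above the separated molecules at ωB97M-V/def2-TZVP//B3LYP-D3(BJ)/def2-SVP in the gas phase on path 1, 16.3 kcal/mol, is higher than that on path 2, 14.9 kcal/mol. On the size of the gap, the blind forecast of 2.5 kcal/mol for the gap by which path 2 would lie below the other, both barriers taken in electronic energy above the separated molecules at ωB97M-V/def2-TZVP//B3LYP-D3(BJ)/def2-SVP in the gas phase, came out 1.1 kcal/mol too large, which counts as a hit.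

Which statement of the difference does the calculation itself make? It is that the barrier in electronic energy above the separated molecules at ωB97M-V/def2-TZVP//B3LYP-D3(BJ)/def2-SVP in the gas phase of path 2 lies 1.4 kcal/mol below that of path 1. Among the routes examined, path 2 is favoured over path 1, of the paths computed.

What do the two saddle points look like? The optimised structure of path 2 shows C2-C6 at 1.92 Å and C4-O9 at 2.18 Å at the transition state of path 2. That of path 1 shows C4-C6 at 1.99 Å and C2-O9 at 2.06 Å at the transition state of path 1. Lengths of a carbon-carbon and a carbon-oxygen contact are awkward to set side by side, and a second measure is needed; by bond order is meant the Wiberg bond order in the IAO basis, at B3LYP-D3(BJ)/def2-SVP. On path 2, C2-C6 has made 54% of its change in bond order at the transition state of path 2, and C4-O9 has made 30% of its change in bond order. As for the sequence there, C2-C6 is further along than C4-O9 at the transition state of path 2. On path 1, C4-C6 has made 52% of its change in bond order at the transition state of path 1, and C2-O9 has made 37% of its change in bond order. Where along the way do the saddle points lie? In the calculation, the transition state is central in both paths.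

Do the products tell the paths apart? On that question, the reaction energy in electronic energy between the separate, relaxed molecules of the two sides at ωB97M-V/def2-TZVP//B3LYP-D3(BJ)/def2-SVP in the gas phase on path 1, -17.4 kcal/mol, and that on path 2, -17.4 kcal/mol, are about the same.

How does the comparison look at the level of the geometries? There, the barrier in electronic energy above the separated molecules at B3LYP-D3(BJ)/def2-SVP in the gas phase on path 1, 13.0 kcal/mol, is higher than that on path 2, 11.0 kcal/mol.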